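Start with the groups on the drawn reaction: `O=c1o[cH:2][c:1](-c2ccccc2)[cH:8][cH:4]1.OC[C:9]#[CH:3]>>O=C1O[C@@H:2]2[C:1](c3ccccc3)=[CH:8][C@H:4]1[CH:3]=[C:9]2CO`.

The pyrone ring of `O=c1[cH:4][cH:8][c:1](-c2ccccc2)[cH:2]o1` has six atoms. In that ring C2 is bonded to the ring oxygen and to C1, C1 carries the phenyl group, C8 joins C1 to C4, and C4 stands next to the carbonyl carbon. In `[CH:3]#[C:9]CO` the triple bond runs between C3 and C9: C9 carries the hydroxymethyl group and C3 carries a hydrogen. Two bonds form, C4-C3 and C2-C9. In the drawn product C8-C1 is a double bond and C3-C9 is a double bond as well, while C2 and C4 stay joined through the ring oxygen and the carbonyl carbon.

As drawn, from left to right, this step is a Diels-Alder reaction of a 2-pyrone with an alkyne.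

The forecaster reasoned that the stiff alkyne would have to bend at a cost, and it thought the pyrone would give up part of its delocalization on the way. It expected a high barrier from these two costs. The forecaster mistakenly argued that C4 would offer the larger share of the unoccupied orbital (of the two diene ends, C2 has the larger share), and it thought C2 would be held back by the phenyl group on C1 beside it. On the forecaster's reasoning, C4-C3 should therefore change before C2-C9. The forecaster judged that the same two costs should put the transition state central in bond formation. It expected the path to run in one stage with no intermediate.

Energies are given in electronic energy at B3LYP-D3(BJ)/def2-SVP in the gas phase, unless something else is named, and a barrier is counted from the complex of the two partners. Bond orders are Wiberg bond orders in the IAO basis and charges are IAO charges.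

Look at C4, C3, C2 and C9: 5% into the stretch of the path in which the bonds change, the electronic energy at B3LYP-D3(BJ)/def2-SVP in the gas phase stands at 12.8 kcal/mol above the complex of the two partners; C4-C3 is 2.62 Å long (bond order 0.06), C2-C9 is 2.58 Å long (0.07).

Where does the transition state lie? The transition state lies at 41% of the stretch of the path in which the bonds change. The blind forecast that the transition state would be central does not hold: the two forming bonds have made 33% of their change in bond order at the transition state, on average: by that measure (under 40% early, over 60% late) it is early; where it lies on the way, in per cent of the stretch, is another measure.

How high is that saddle point? The calculation gives a barrier in electronic energy above the complex of the two partners at ωB97M-V/def2-TZVP//B3LYP-D3(BJ)/def2-SVP in the gas phase that comes to 24.9 kcal/mol. The path itself has a barrier in electronic energy above the complex of the two partners at B3LYP-D3(BJ)/def2-SVP in the gas phase that comes to 22.4 kcal/mol. The blind forecast of 30.0 kcal/mol for the barrier in electronic energy above the complex of the two partners at B3LYP-D3(BJ)/def2-SVP in the gas phase lies 7.6 kcal/mol over the calculated value.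

Do the two forming bonds change together or one after the other? At the transition state, C2-C9 and C4-C3 are about equally far along. Over the stretch as a whole, C4-C3 is half changed at 54% of the stretch of the path in which the bonds change, and C2-C9 is half changed at 51% of that stretch. The sequence: the blind forecast that C4-C3 would change before C2-C9 along the path stays open: the calculation does not settle it. The forecast that the path would run in one stage holds: along the path the bonds change in one stage.

What do C4, C3, C2 and C9 show beyond the transition state? 96% into the stretch of the path in which the bonds change, the electronic energy at B3LYP-D3(BJ)/def2-SVP in the gas phase stands at 18.8 kcal/mol below the complex of the two partners; C4-C3 is 1.69 Å long (bond order 0.90), C2-C9 is 1.61 Å long (0.92).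

At 96% of that stretch the path is not yet at its end: the energy there lies 16.1 kcal/mol above the minimum at the product end of the path. The step as a whole comes with a -34.9 kcal/mol reaction energy in electronic energy between the minima at the two ends of the path at B3LYP-D3(BJ)/def2-SVP in the gas phase.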